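`CC(=O)[CH:2]=[N+:3]=[N-:4].COC[C:9](C)=[S:6]`

Look at the two molecules as drawn, and start with what sits on the reacting atoms. In one of them, C2 carries a hydrogen and an acetyl group, and it is joined to N3, which is joined in turn to the end atom N4. N3 bears the formal positive charge and N4 the formal negative one. In the other molecule, C9 carries a methyl group and a methoxymethyl group, and a double bond joins it to S6. The step runs `CC(=O)[CH:2]=[N+:3]=[N-:4].COC[C:9](C)=[S:6]>>COC[C@@:9]1(C)[N:4]=[N:3][C@H:2](C(C)=O)[S:6]1`.

What has to change? Two bonds form: C2-S6 and N4-C9. C2-N3 and S6-C9 each drop to a single bond. Read the product round and you find a ring of five atoms: C2, N3, N4, C9 and S6. As drawn, from left to right, this step is a 1,3-dipolar cycloaddition of a diazo compound to a thiocarbonyl group.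

Where do the geometries come from? The saddle point and the minima on both sides were optimised at B3LYP-D3(BJ)/def2-SVP, and every other level you meet in this case is a single point on those geometries. At the saddle point the reacting atoms form a ring of five atoms, and the carbonyl group on C2 is s-cis: its oxygen stands on the same side of its bond to C2 as the double bond C2-N3.

Now you can put the open questions. How high is the barrier of this step, and how far does the number differ from level to level? What does the reaction energy come to at each level? The level is B3LYP-D3(BJ)/def2-SVP in the gas phase and the energies are given in electronic energy, unless something else is named; a barrier is counted from the separated molecules.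

Take the shifts one level at a time. Set against B3LYP-D3(BJ)/def2-SVP, B3LYP-D3(BJ)/def2-TZVP//B3LYP-D3(BJ)/def2-SVP raises the barrier, counted from the separated molecules, by 3.9 kcal/mol, both in electronic energy in the gas phase. Next in line, set against B3LYP-D3(BJ)/def2-SVP, M06-2X/6-31G(d)//B3LYP-D3(BJ)/def2-SVP raises the barrier, counted from the separated molecules, by 2.5 kcal/mol, both in electronic energy in the gas phase. Then, set against B3LYP-D3(BJ)/def2-SVP, M06-2X/def2-TZVP//B3LYP-D3(BJ)/def2-SVP raises the barrier, counted from the separated molecules, by 6.0 kcal/mol, both in electronic energy in the gas phase. And the remaining level? Set against B3LYP-D3(BJ)/def2-SVP, ωB97X-D/def2-TZVP//B3LYP-D3(BJ)/def2-SVP raises the barrier, counted from the separated molecules, by 8.5 kcal/mol, both in electronic energy in the gas phase.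

So what are the barriers themselves? On the geometries optimised at B3LYP-D3(BJ)/def2-SVP, the saddle point's and those of the minima on both sides, the barrier in electronic energy above the separated molecules in the gas phase comes to 4.7 kcal/mol at B3LYP-D3(BJ)/def2-SVP, 8.6 kcal/mol at B3LYP-D3(BJ)/def2-TZVP, 7.2 kcal/mol at M06-2X/6-31G(d), 10.7 kcal/mol at M06-2X/def2-TZVP and 13.2 kcal/mol at ωB97X-D/def2-TZVP.

Now compare the two sides of the step, the separate molecules against the product. You begin with a reaction energy in electronic energy between the separate, relaxed molecules of the two sides at B3LYP-D3(BJ)/def2-SVP in the gas phase that comes to -23.0 kcal/mol. Next stands a reaction energy in electronic energy between the separate, relaxed molecules of the two sides at B3LYP-D3(BJ)/def2-TZVP//B3LYP-D3(BJ)/def2-SVP in the gas phase that comes to -18.3 kcal/mol. Then you have a reaction energy in electronic energy between the separate, relaxed molecules of the two sides at M06-2X/6-31G(d)//B3LYP-D3(BJ)/def2-SVP in the gas phase that comes to -29.3 kcal/mol. The calculation goes on with a reaction energy in electronic energy between the separate, relaxed molecules of the two sides at M06-2X/def2-TZVP//B3LYP-D3(BJ)/def2-SVP in the gas phase that comes to -23.6 kcal/mol. You close the round with a reaction energy in electronic energy between the separate, relaxed molecules of the two sides at ωB97X-D/def2-TZVP//B3LYP-D3(BJ)/def2-SVP in the gas phase that comes to -23.1 kcal/mol.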